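Start with what is drawn. The reactant `N#Cc1cccc([C@@H:5]2[CH:8]=[CH:3][CH:1]=[CH:4]2)c1` is a five-membered carbon ring with two double bonds and one saturated carbon, C5. That carbon carries two things: the hydrogen H5 and a phenyl ring that bears a cyano group in the meta position. The ring neighbours of C5 are C8 on one side and C4 on the other, each of them the end of a double bond. In the product `N#Cc1cccc([C:5]2=[CH:8][CH:3]=[CH:1][CH2:4]2)c1` the hydrogen sits on C4, which is now the saturated ring carbon, and the aryl group stands on a double bond of the ring.

The bookkeeping is short. H5-C5 breaks and H5-C4 forms. The ring bonds shuffle to make room: C5-C8 rises to a double bond, C8-C3 drops to a single bond, C3-C1 rises to a double bond, and C1-C4 drops to a single bond. Nothing else in the molecule is touched as drawn; the cyano group and its phenyl ring are carried along unchanged.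

What would one expect from these structures alone? The forecaster reasoned that this is a pericyclic hydrogen shift around the ring and that it should run through one saddle point in a single stage. It pictured the hydrogen bridging C5 and C4 at the top, so the transition state should be central. The forecaster thought that forming and breaking would go hand in hand in such a shift, and it guessed that the two bonds to H5 change together. On the barrier, the forecaster argued that the small ring keeps the two carbons close, so the hydrogen should have only a short way to travel. It also reasoned that the aryl group on C5 should weaken the bond to H5, and that the climb would therefore be somewhat easier than in the ring without a substituent.

Now to the calculation. Two conventions come ahead of the numbers: the level is B3LYP-D3(BJ)/def2-SVP in the gas phase and the energies are given in electronic energy, unless something else is named; a barrier is counted from the minimum at the reactant end of the path. Also, bond orders are Wiberg bond orders in the IAO basis and charges are IAO charges.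

The place to look is the top of the path, where H5 stands between its two carbons: 51% into the stretch of the path in which the bonds change, the electronic energy at B3LYP-D3(BJ)/def2-SVP in the gas phase stands at 23.5 kcal/mol above the minimum at the reactant end of the path; H5-C4 is 1.34 Å long (bond order 0.40), H5-C5 is 1.29 Å long (0.46). The location of the saddle point is the next question, and the transition state comes at 51% of the stretch of the path in which the bonds change. On that matter of position, the blind forecast that the transition state would be central holds: judged by how far the bond changes have come, the transition state is central.

How high is the top? The path has a barrier in electronic energy above the minimum at the reactant end of the path at B3LYP-D3(BJ)/def2-SVP in the gas phase that comes to 23.5 kcal/mol. A single-point energy on the same geometries gives a barrier in electronic energy above the minimum at the reactant end of the path at ωB97M-V/def2-TZVP//B3LYP-D3(BJ)/def2-SVP in the gas phase that comes to 24.6 kcal/mol. For the height, the blind forecast of 25.0 kcal/mol for the barrier in electronic energy above the minimum at the reactant end of the path at B3LYP-D3(BJ)/def2-SVP in the gas phase came out 1.5 kcal/mol too high, which counts as a hit.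

Next, the two bonds to the hydrogen, each followed on its own along the path. For the old bond, H5-C5 is half changed at 51% of the stretch of the path in which the bonds change. For the new one, H5-C4 is half changed at 54% of that stretch. As to the sequence, the blind forecast that the two bonds would change together along the path is left without a verdict here. The forecast that the path would run in one stage holds: along the path the bonds change in one stage.

What remains is the product end, where the thing to check is how the former H5 sits on C4 and what is left of its tie to C5: 97% into the stretch of the path in which the bonds change, the electronic energy at B3LYP-D3(BJ)/def2-SVP in the gas phase stands at 2.3 kcal/mol above the minimum at the reactant end of the path; H5-C4 is 1.13 Å long (bond order 0.85), H5-C5 is 1.85 Å long (0.04).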